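Here are the two structures, and nothing else is available at the start: `C/[N:7]=[C:5](\c1cccc(C#N)c1)[O:2][C:8](C)=O>>C[N:7]([C:5](c1cccc(C#N)c1)=[O:2])[C:8](C)=O`. As drawn, from left to right, this step is a Mumm rearrangement.

The forecaster thought of N7, C5, O2 and C8 as a closed loop. The forecaster pictured C8 sitting between O2 and N7 at the transition state, with the double bond at C5 shifting from nitrogen to oxygen.

Is that picture fair to the drawing? What can be read off it is this. On the left, C5 carries the meta-cyanophenyl ring, a double bond to N7 and a single bond to O2. O2 is joined to the acetyl carbon C8, and N7 bears a methyl group. On the right, N7 carries the methyl group, C5 and C8, and C5 has a double bond to O2. So N7-C8 forms and O2-C8 breaks, while C5-O2 rises to a double bond and C5-N7 drops to a single bond.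

What has to be known next is the height of the pass, and a guess at it needs reasons. The forecaster reasoned that the lone pair on N7 would attack C8, so the nucleophilicity of N7 should matter. The cyanophenyl ring on C5 should draw electron density away and raise the barrier somewhat. The small acetyl group was thought to help as an electrophilic acyl donor. The forecaster argued that a cyclic shift of this kind would carry a considerable penalty. Those reasons led to a barrier estimate that would stand well clear of a trivial one.

And the shape of the saddle point? The forecaster reasoned that the closed loop would force both partial bonds to stay fairly short and similar, and it concluded that the transition state would be central. The forecaster expected O2-C8 to be the shorter of the two partial bonds. The oxygen bond should be only partly loosened while the nitrogen was still approaching.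

Each of those claims can now be tested, provided it is clear what is being compared. Which energy, and counted from where? Here, unless something else is named, an energy here is a free energy (low modes after Grimme, 1 M) at ωB97M-V/def2-TZVP on geometries from B3LYP-D3(BJ)/def2-SVP in the gas phase, and a barrier is counted from the minimum at the reactant end of the path.

How high is the pass, then? The calculation gives a barrier of 16.7 kcal/mol in free energy (low modes after Grimme, 1 M) above the minimum at the reactant end of the path at ωB97M-V/def2-TZVP//B3LYP-D3(BJ)/def2-SVP in the gas phase. The blind forecast of 29.0 kcal/mol for the barrier in free energy (low modes after Grimme, 1 M) above the minimum at the reactant end of the path at ωB97M-V/def2-TZVP//B3LYP-D3(BJ)/def2-SVP in the gas phase was 12.3 kcal/mol too high.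

A sceptic also asks where the path ends, and the other end of the profile supplies a reaction energy in free energy (low modes after Grimme, 1 M) between the minima at the two ends of the path at ωB97M-V/def2-TZVP//B3LYP-D3(BJ)/def2-SVP in the gas phase that comes to -17.3 kcal/mol.

Now the geometry, one bond at a time. The bond drawn as breaking comes next: the path starts with O2-C8 at 1.39 Å at the reactant end of the path, and the optimised saddle point has O2-C8 at 1.75 Å at the transition state. The forecast of 1.85 Å for O2-C8 was 0.10 Å too long, which counts as a hit.

The bond drawn as forming needs the same check. The path ends with N7-C8 at 1.42 Å at the product end of the path, and the saddle point has N7-C8 at 1.92 Å at the transition state. The forecast of 2.00 Å for N7-C8 was 0.08 Å too long, which counts as a hit.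

Lengths alone leave open how much of each bond exists at the saddle point, so a second measure is needed, and its meaning has to be fixed. Here, by bond order is meant the Wiberg bond order in the IAO basis, by charge the IAO charge, at B3LYP-D3(BJ)/def2-SVP.

What happens to the atoms at the centre of the shift? For the atom that C8 leaves, the calculation sets a charge of -0.33 e on O2 at the reactant end of the path beside a charge of -0.44 e on O2 at the transition state. For the atom that receives it, the pair is a charge of -0.32 e on N7 at the reactant end of the path and a charge of -0.28 e on N7 at the transition state. The migrating atom itself has a charge of 0.54 e on C8 at the reactant end of the path and a charge of 0.51 e on C8 at the transition state.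

What of the bonds? Around the migrating carbon the saddle point carries a bond order of 0.41 for N7-C8 and a bond order of 0.48 for O2-C8. Around C5 it carries a bond order of 1.27 for C5-O2 and a bond order of 1.55 for C5-N7.

Those values mean little until they are set against the two ends of the path. N7-C8 stands at 38% of its change in bond order. O2-C8 stands at 50% of its change in bond order. On average the two forming and breaking bonds stand at 44% of their change in bond order.

That leaves the position of the saddle point on the path: the blind forecast that the transition state would be central holds: this is a central transition state.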